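Let us put the step on the board and start with what has to change: in `C[N:1]=[N+:9]=[N-:6].COCC[C:7]#[CH:3]>>COCC[c:7]1[n:6][n:9][n:1](C)[cH:3]1` the bonds to make are N1-C3 and N6-C7. The drawing marks no bond as breaking. N1, N9 and N6 stay linked as a chain, and C3 and C7 stay linked to each other. In the azide, N9 bears the formal positive charge, N6 bears the formal negative charge, and N1 carries the methyl group. In the alkyne, C3 and C7 share a triple bond; C3 carries its hydrogen and C7 carries the methoxyethyl chain. So N1 meets C3 and N6 meets C7. Walking round the product, we pass N1, N9, N6, C7 and C3, a ring of five atoms. The step drawn here, read from left to right, is a 1,3-dipolar cycloaddition of an azide to an alkyne.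

Between the two sides we have a saddle point, and at it the reacting atoms form a ring of five atoms. That structure and the minima on both sides come from an optimisation at B3LYP-D3(BJ)/def2-SVP, and every other level we use here is a single point on those geometries. How high does this saddle point stand above the separated molecules? And by how much does that number differ from one level to the next? For what comes now, energies are given in electronic energy at B3LYP-D3(BJ)/def2-SVP in the gas phase and a barrier is counted from the separated molecules, unless something else is named.

Three other levels are at hand, and we take the shifts before any barrier, with the two levels that share a basis set at the start. For the first of them, with B3LYP-D3(BJ)/def2-SVP as the reference, M06-2X/6-311+G(d,p)//B3LYP-D3(BJ)/def2-SVP gives a barrier, counted from the separated molecules, that is 5.5 kcal/mol higher, in electronic energy in the gas phase. The second uses that basis set too, and with B3LYP-D3(BJ)/def2-SVP as the reference, ωB97X-D/6-311+G(d,p)//B3LYP-D3(BJ)/def2-SVP gives a barrier, counted from the separated molecules, that is 5.5 kcal/mol higher, in electronic energy in the gas phase. The third brings a basis set of its own, and with B3LYP-D3(BJ)/def2-SVP as the reference, PBE0-D3(BJ)/def2-TZVP//B3LYP-D3(BJ)/def2-SVP gives a barrier, counted from the separated molecules, that is 2.8 kcal/mol higher, in electronic energy in the gas phase.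

Now we write up the barriers themselves, in that order, opening with the level of the geometry. The computed saddle point presents a 14.7 kcal/mol barrier in electronic energy above the separated molecules at B3LYP-D3(BJ)/def2-SVP in the gas phase. The first single point puts before us a 20.2 kcal/mol barrier in electronic energy above the separated molecules at M06-2X/6-311+G(d,p)//B3LYP-D3(BJ)/def2-SVP in the gas phase. The second has a 20.2 kcal/mol barrier in electronic energy above the separated molecules at ωB97X-D/6-311+G(d,p)//B3LYP-D3(BJ)/def2-SVP in the gas phase. The third has a 17.5 kcal/mol barrier in electronic energy above the separated molecules at PBE0-D3(BJ)/def2-TZVP//B3LYP-D3(BJ)/def2-SVP in the gas phase.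

That leaves the far end of the path, with the ring closed. What energy separates the product from the reactants at each level? The level of the geometry gives a reaction energy that comes to -76.6 kcal/mol in electronic energy between the separate, relaxed molecules of the two sides at B3LYP-D3(BJ)/def2-SVP in the gas phase. Beside it we write a reaction energy that comes to -75.7 kcal/mol in electronic energy between the separate, relaxed molecules of the two sides at M06-2X/6-311+G(d,p)//B3LYP-D3(BJ)/def2-SVP in the gas phase. The board next carries a reaction energy that comes to -77.1 kcal/mol in electronic energy between the separate, relaxed molecules of the two sides at ωB97X-D/6-311+G(d,p)//B3LYP-D3(BJ)/def2-SVP in the gas phase. For the third single point, we have a reaction energy that comes to -79.0 kcal/mol in electronic energy between the separate, relaxed molecules of the two sides at PBE0-D3(BJ)/def2-TZVP//B3LYP-D3(BJ)/def2-SVP in the gas phase.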